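Student: When this four-membered ring opens, which imine comes out, and how high is the barrier to each one?

Tutor: How wide is the gap between two ring openings that break the very same bond? Begin with the drawing, and let us read it slowly. The reactant is `C[C@@H:2]1[CH2:3][C:6](c2c(F)c(F)c(F)c(F)c2F)=[N:8]1`. Its ring has four members. Going round it, you meet C2, then C3, then C6, then N8, and N8 closes back onto C2. C2 carries a methyl group and a hydrogen, and it is the stereocentre of the drawing. C3 is a methylene. C6 bears the pentafluorophenyl ring and is double-bonded to N8.

Now write the change down: `C[C@@H:2]1[CH2:3][C:6](c2c(F)c(F)c(F)c(F)c2F)=[N:8]1>>C/[CH:2]=[N:8]\[C:6](c1c(F)c(F)c(F)c(F)c1F)=[CH2:3]`. C3-C2 is the one bond that breaks. C3-C6 rises to a double bond. N8-C2 rises to a double bond. C6-N8 drops to a single bond. The ring has become an open chain of four atoms, with a methylene end at C3 and the methyl group at the far end on C2.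

The second path starts from the same reactant, and the same four bonds change on it. The bonds give no fork here, and the fork lies in the name of the product. In the Z-imine, `[CH2:3]=[C:6](/[N:8]=[CH:2]\C)c1c(F)c(F)c(F)c(F)c1F`, the methyl group on C2 and the atom C6 on N8 stand on the same side of the new N8-C2 double bond. In the E-imine, `C=C(/N=C/C)c1c(F)c(F)c(F)c(F)c1F`, they stand on opposite sides.

That leaves three open questions. How high is the barrier on each path? Do the two transition states differ in how far C3-C2 has gone, or in the charges on its two carbons? And how do the two products compare in energy with the reactant?

Take the barriers now. For everything that comes, note that energies are given in electronic energy at ωB97M-V/def2-TZVP//B3LYP-D3(BJ)/def2-SVP in the gas phase, unless something else is named, and a barrier is counted from the reactant at its lowest located minimum. In the calculation, going from the Z-imine path to the E-imine path lowers the barrier in electronic energy above the reactant at its lowest located minimum at ωB97M-V/def2-TZVP//B3LYP-D3(BJ)/def2-SVP in the gas phase by 6.7 kcal/mol, from 41.7 kcal/mol to 35.0 kcal/mol. Of these two ring openings, the E-imine path is favoured over the Z-imine path, of the paths computed.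

Next, look inside the two transition states, where the ring is on its way to the chain. A word on terms is needed here: by bond order is meant the Wiberg bond order in the IAO basis, by charge the IAO charge, at B3LYP-D3(BJ)/def2-SVP. Where does each saddle point stand between the ring and the chain? The transition state is central in both paths. And what of the breaking bond C3-C2 and the two carbons at its ends? The two paths are about the same in the share of its change in bond order that C3-C2 has made, the charge on C3 and the charge on C2, all at the transition state.

Now move on to the ends of the two paths, where the drawings differ in the arrangement at N8-C2. Each open chain can be set against the ring that it came from. Placing the two products beside each other, the reaction energy in electronic energy between the separate, relaxed molecules of the two sides at ωB97M-V/def2-TZVP//B3LYP-D3(BJ)/def2-SVP in the gas phase on the Z-imine path, -0.2 kcal/mol, is higher than that on the E-imine path, -2.2 kcal/mol.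

One last comparison takes up the barriers once more, with energies from the same calculation that optimised the structures: the barrier in electronic energy above the reactant at its lowest located minimum at B3LYP-D3(BJ)/def2-SVP in the gas phase on the Z-imine path, 38.8 kcal/mol, is higher than that on the E-imine path, 32.6 kcal/mol.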